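Two bridged bicycles are compared here, `FC(F)(F)[C:8]1=[C:7](C(F)(F)F)[C@@:6]2(C3OCCO3)[CH:2]=[CH:4][C@@H:5]1O2` and `COC(=O)C[C@@:6]12[CH:2]=[CH:4][C@@H:5](O1)[C:8](C(F)(F)F)=[C:7]2C(F)(F)F`. Each gives the alkyne `FC(F)(F)[C:8]#[C:7]C(F)(F)F` and a furan, `[cH:4]1[cH:5]o[c:6](C2OCCO2)[cH:2]1` from the first and `COC(=O)C[c:6]1[cH:2][cH:4][cH:5]o1` from the second. In both reactants an oxygen atom bridges C5 and C6, as do the two-carbon links C2-C4 and C7-C8. C7 and C8 each carry a trifluoromethyl group, and C5 carries a hydrogen. C6 carries the group that varies: 1,3-dioxolan-2-yl in one member, (methoxycarbonyl)methyl in the other. The bonds C6-C7 and C5-C8 break. The varied group stands on C6, an atom that loses a bond, and in each member it is joined to C6 through a saturated carbon.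

The forecaster reasoned that a carbon with two oxygens on it would withdraw electrons and make the 1,3-dioxolan-2-yl member a little slower. It expected the size of the same group at the bridgehead to work the other way and make that member a little faster. The forecaster concluded that the two effects would nearly cancel and that the barriers would be about the same, with the (methoxycarbonyl)methyl member expected to lie very slightly lower.

Unless something else is named, an energy here is an electronic energy at ωB97M-V/def2-TZVP on geometries from B3LYP-D3(BJ)/def2-SVP in the gas phase, and a barrier is counted from the reactant at its lowest located minimum. On the two barriers, the blind forecast that the two barriers would come out about the same does not hold: the barrier in electronic energy above the reactant at its lowest located minimum at ωB97M-V/def2-TZVP//B3LYP-D3(BJ)/def2-SVP in the gas phase for the 1,3-dioxolan-2-yl member, 39.9 kcal/mol, is higher than that for the (methoxycarbonyl)methyl member, 38.2 kcal/mol. The blind forecast of 0.5 kcal/mol for the gap between the two barriers in electronic energy above the reactant at its lowest located minimum at ωB97M-V/def2-TZVP//B3LYP-D3(BJ)/def2-SVP in the gas phase came out 1.2 kcal/mol too small. Set member against member, the barrier in electronic energy above the reactant at its lowest located minimum at ωB97M-V/def2-TZVP//B3LYP-D3(BJ)/def2-SVP in the gas phase of the 1,3-dioxolan-2-yl member lies 1.7 kcal/mol above that of the (methoxycarbonyl)methyl member.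

The next question at each transition state concerns the two breaking bonds. By bond order is meant the Wiberg bond order in the IAO basis, by charge the IAO charge, at B3LYP-D3(BJ)/def2-SVP. Of these two bonds, C5-C8 at the transition state of the (methoxycarbonyl)methyl member, 2.12 Å, is shorter than C6-C7, 2.27 Å, and C5-C8 at the transition state of the 1,3-dioxolan-2-yl member, 2.14 Å, is shorter than C6-C7, 2.25 Å. In the calculation, C6-C7 and C5-C8 are about equally far along at the transition state of the 1,3-dioxolan-2-yl member. Across the pair, the two members are about the same in the C6-C7 distance, the C5-C8 distance, the charge on C5, the charge on C8 and the charge on C7, all at the transition state. Attention then turns to C6 itself, where the charge on C6 at the transition state of the (methoxycarbonyl)methyl member, 0.22 e, is more positive than that at the transition state of the 1,3-dioxolan-2-yl member, 0.18 e. As to the position on the path, the transition state is late in both members. The step ends in the separated alkyne and furan, and the reaction energy in electronic energy between the separate, relaxed molecules of the two sides at ωB97M-V/def2-TZVP//B3LYP-D3(BJ)/def2-SVP in the gas phase for the (methoxycarbonyl)methyl member, 27.6 kcal/mol, and that for the 1,3-dioxolan-2-yl member, 27.3 kcal/mol, are about the same. The barrier in electronic energy above the reactant at its lowest located minimum at B3LYP-D3(BJ)/def2-SVP in the gas phase for the (methoxycarbonyl)methyl member, 32.5 kcal/mol, is lower than that for the 1,3-dioxolan-2-yl member, 34.3 kcal/mol.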